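`CN(C)C(=O)[C:3]1=[CH:2][CH:5]=[CH:4][CH2:1][S:9](=O)(=O)[CH2:10]1`

The bonds that have to be broken are C1-S9 and C10-S9, and no bond has to be made between atoms that were unbonded: `CN(C)C(=O)[C:3]1=[CH:2][CH:5]=[CH:4][CH2:1][S:9](=O)(=O)[CH2:10]1>>CN(C)C(=O)[C:3](/[CH:2]=[CH:5]\[CH:4]=[CH2:1])=[CH2:10].O=[S:9]=O`. The step drawn here, read from left to right, is a cheletropic loss of sulfur dioxide from a 2,7-dihydrothiepine 1,1-dioxide to a hexa-1,3,5-triene whose middle double bond is cis along the chain. The reactant `CN(C)C(=O)[C:3]1=[CH:2][CH:5]=[CH:4][CH2:1][S:9](=O)(=O)[CH2:10]1` is a seven-membered ring of six carbon atoms and one sulfur atom, S9, and S9 carries two oxygen atoms by double bonds. C1 and C10 are the two methylene carbons of the ring, and they are the two atoms bonded to S9. The ring's two carbon-carbon double bonds are drawn between C2 and C3 and between C4 and C5. The two ends at S9 differ as drawn: C10 is joined to C3, which bears the dimethylamide group, and C1 is joined to C4, which bears one hydrogen atom. The larger product `[CH2:1]=[CH:4]/[CH:5]=[CH:2]\[C:3](=[CH2:10])C(=O)N(C)C` is an open chain of six carbon atoms, running C1, C4, C5, C2, C3, C10, with C1 and C10 as its methylene ends. In it C2-C3 drops to a single bond, and C4-C5 drops to a single bond. C1-C4, C5-C2 and C3-C10 each rises to a double bond. The other product `O=[S:9]=O` is S9 with its two oxygen atoms, a molecule of its own that holds neither C1 nor C10. Each reaction energy is the difference between the separate, relaxed molecules of the two sides: what the product side has, less what the reactant side has; the class is one in which one molecule becomes two; the level is B3LYP-D3(BJ)/def2-SVP in the gas phase, for geometries and harmonic frequencies too; free energies are for ideal gases at 298.15 K, each species at 1 atm. The electronic reaction energy of this step, 14.9 kcal/mol, becomes -3.1 kcal/mol in free energy: the correction amounts to -18.0 kcal/mol. The entropy term alone comes to -15.0 kcal/mol: two molecules move and turn freely where one did, and what was vibration is now free motion; beside the entropy term stands -3.0 kcal/mol of zero-point energy and thermal enthalpy. Whatever the class, over 8,144 computed steps in which one molecule becomes two, the largest with 24 non-hydrogen atoms, -15.1 kcal/mol is the median correction, and from -17.1 kcal/mol to -13.3 kcal/mol lie four in five; where no class is known, take 15.1 kcal/mol off the electronic reaction energy and keep a margin of 2.0 kcal/mol. The margin is too narrow for some kinds of splitting, though, which take off about 18 kcal/mol. In this class by itself 137 steps are counted: a median correction of -18.0 kcal/mol, with four in five from -18.7 kcal/mol to -17.6 kcal/mol; this step's own correction lies inside that range. For a further step of the class: take 18.0 kcal/mol off its electronic reaction energy to obtain the one in free energy; margin 0.7 kcal/mol, as far as that range reaches from the median; it is the correction's spread that the margin measures: how accurate the reaction energy is at this level is another matter. On this step the coarser rule gives -0.2 kcal/mol against -3.1 kcal/mol computed: 2.9 kcal/mol apart, outside the coarser rule's margin of 2.0 kcal/mol. With the class's median, 14.9 kcal/mol less 18.0 kcal/mol, the estimate for this step, -3.1 kcal/mol, meets the computed value to the tenth; the nearer estimate is the class's. On the same geometries the more reliable ωB97M-V/def2-TZVP gives this step an electronic reaction energy of +20.4 kcal/mol. In free energy that makes +2.4 kcal/mol, which is uphill, not downhill.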